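Which bonds have to be made and broken in `C/[C:7](CC#N)=[S+:9]\[O-:4].FC(F)(F)[C:5]#[CH:3]>>C[C@@:7]1(CC#N)[S:9][O:4][C:5](C(F)(F)F)=[CH:3]1`? As drawn, from left to right, this step is a 1,3-dipolar cycloaddition of a sulfine (a thiocarbonyl oxide) to an alkyne. This sulfine has two forms, and this step starts from the one with the larger group on carbon across from the oxygen; its barrier and reaction energy count from that form alone.

Two bonds form: C7-C3 and O4-C5. None breaks outright: C7-S9 drops to a single bond, and C3-C5, the triple bond of the alkyne, becomes a double bond. What is the sulfine as drawn? A chain of three atoms: C7 doubly bonded to S9, which bears a positive formal charge, and O4 on S9, bearing a negative formal charge. What sits on C7? A methyl group and a cyanomethyl group. And the alkyne? You have a hydrogen on C3 and a trifluoromethyl group on C5. What do you get as the product? A ring of five atoms as drawn, in which both formal charges are gone and C7 is a stereocentre.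

No structure was relaxed in a solvent model: each such model acts on the gas-phase geometries as they are; all barriers rest on electronic energies from B3LYP-D3(BJ)/def2-SVP; the zero of every barrier is the separated molecules. From the gas phase to a conductor-like polarizable continuum model of toluene this step's barrier goes from 12.7 kcal/mol to 13.7 kcal/mol: the change of medium shifts the barrier by +1.0 kcal/mol. With 695 steps of this class counted, the shifts centre on a median of +1.7 kcal/mol, with eight of ten inside +0.9 kcal/mol to +2.3 kcal/mol; this step belongs to those counted and lies within that span. When a further step of the class is taken up, add 1.7 kcal/mol to the value in the gas phase, and the result estimates that step's barrier in the conductor-like model of toluene, plus or minus 0.8 kcal/mol, the farthest that the span runs from its median; the margin is on the shift alone, not on how true the continuum model is. Carried out on this step, the rule gives 12.7 kcal/mol plus 1.7 kcal/mol, that is 14.4 kcal/mol, and the calculation in the conductor-like model of toluene has 13.7 kcal/mol, so that 0.7 kcal/mol lies between the two, inside the margin; the barrier in the gas phase, left as it is, lies 1.0 kcal/mol from the value computed in the conductor-like model of toluene. A basis as small as def2-SVP describes oxidised sulfur poorly. B3LYP-D3(BJ)/def2-SVP puts this step's gas-phase barrier too low: on the same geometries ωB97M-V/def2-TZVP gives 21.9 kcal/mol.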